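Two bonds have to be made in `CS/[CH:6]=[CH:4]/[CH:7]=[CH2:9].Fc1cc(F)cc([CH:2]=[O:5])c1>>CS[C@H:6]1[CH:4]=[CH:7][CH2:9][C@@H:2](c2cc(F)cc(F)c2)[O:5]1`: C9-C2 and C6-O5. Nothing is drawn as broken outright. I go through the drawing atom by atom. C9 is the methylene end of the chain. C2 is the aldehyde carbon, and it carries the difluorophenyl ring. O5 is the aldehyde oxygen. C6 is the other end of the chain, and it carries the sulfur with its methyl group. C9-C2 forms. C6-O5 forms. C2-O5 drops to a single bond. C9-C7 drops to a single bond. C4-C6 drops to a single bond. C7-C4 rises to a double bond. So C6, C4, C7, C9, C2 and O5 close a six-membered ring in the product, with five carbons and one oxygen.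

As drawn, from left to right, this step is a hetero-Diels-Alder reaction of a diene with a heterodienophile.

I fix the structures now. The saddle point and the minima on both sides are optimised at B3LYP-D3(BJ)/def2-SVP. Every other level is a single point on those structures. At the saddle point the reacting atoms form a ring of six atoms, and the shape is endo. Three questions are open. How high is the barrier of this one saddle point at each level? How far does its number differ from level to level? What is the reaction energy at each level?

Unless something else is named, an energy here is an electronic energy at B3LYP-D3(BJ)/def2-SVP in the gas phase and a barrier is counted from the separated molecules.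

I take the shifts first, one level at a time. With B3LYP-D3(BJ)/def2-SVP as the reference, M06-2X/6-311+G(d,p)//B3LYP-D3(BJ)/def2-SVP gives a barrier, counted from the separated molecules, that is 2.9 kcal/mol higher, in electronic energy in the gas phase. I move on to the next name. With B3LYP-D3(BJ)/def2-SVP as the reference, PBE0-D3(BJ)/def2-SVP//B3LYP-D3(BJ)/def2-SVP gives a barrier, counted from the separated molecules, that is 2.6 kcal/mol lower, in electronic energy in the gas phase. I keep that name and change the basis set. With B3LYP-D3(BJ)/def2-SVP as the reference, PBE0-D3(BJ)/def2-TZVP//B3LYP-D3(BJ)/def2-SVP moves the barrier, counted from the separated molecules, by no more than 0.2 kcal/mol, in electronic energy in the gas phase: the two values count as about the same.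

Now I want the height of this saddle point itself. For this step, one set of structures, the saddle point and the minima on both sides as optimised at B3LYP-D3(BJ)/def2-SVP, gives a barrier in electronic energy above the separated molecules in the gas phase of 13.8 kcal/mol at B3LYP-D3(BJ)/def2-SVP, 16.7 kcal/mol at M06-2X/6-311+G(d,p), 11.2 kcal/mol at PBE0-D3(BJ)/def2-SVP and 14.0 kcal/mol at PBE0-D3(BJ)/def2-TZVP.

I turn to the two ends of the step. The calculation starts me with a reaction energy of -22.9 kcal/mol at B3LYP-D3(BJ)/def2-SVP in the gas phase, in electronic energy, between the separate, relaxed molecules of the two sides. Next comes a reaction energy of -26.5 kcal/mol at M06-2X/6-311+G(d,p)//B3LYP-D3(BJ)/def2-SVP in the gas phase, in electronic energy, between the separate, relaxed molecules of the two sides. I then note a reaction energy of -31.0 kcal/mol at PBE0-D3(BJ)/def2-SVP//B3LYP-D3(BJ)/def2-SVP in the gas phase, in electronic energy, between the separate, relaxed molecules of the two sides. My last entry is a reaction energy of -24.8 kcal/mol at PBE0-D3(BJ)/def2-TZVP//B3LYP-D3(BJ)/def2-SVP in the gas phase, in electronic energy, between the separate, relaxed molecules of the two sides.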